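`[CH2:8]=[N+:4]=[N-:2].C[C:3](C)=[CH:7]C=O`

Both reactions start from the same diazomethane, `[CH2:8]=[N+:4]=[N-:2]`, and in both the partner carries two methyl groups on C3 and one hydrogen on C7. Two bonds form, C8-C3 and N2-C7. C3-C7 and C8-N4 each drop to a single bond. N4 stays between C8 and N2, and the product holds a ring of five atoms: C3, C8, N4, N2 and C7.

One thing differs: the group on C7. The formyl member has the partner `C[C:3](C)=[CH:7]C=O`, joined to the group through carbon. The acetoxy member has the partner `CC(=O)O[CH:7]=[C:3](C)C`, joined to the group through oxygen. The change therefore sits directly on an atom that gains a bond, and C3 is its neighbour. What does the exchange do to the barrier? And what becomes of the bond closing at C7 and the bond closing at C3?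

The barrier comes first. Throughout, energies are given in electronic energy at ωB97M-V/def2-TZVP//B3LYP-D3(BJ)/def2-SVP in the gas phase, unless something else is named, and a barrier is counted from the separated molecules. In the calculation, going from the formyl member to the acetoxy member raises the barrier in electronic energy above the separated molecules at ωB97M-V/def2-TZVP//B3LYP-D3(BJ)/def2-SVP in the gas phase by 7.8 kcal/mol, from 13.4 kcal/mol to 21.2 kcal/mol.

The bond closing on the carbon that bears the group is the next thing to look at. How long is it at each transition state? In the computed structures, N2-C7 at the transition state of the acetoxy member, 2.30 Å, is shorter than that bond at the transition state of the formyl member, 2.49 Å.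

The other new bond closes at the neighbouring carbon. How long is that one? In the same structures, C8-C3 at the transition state of the acetoxy member, 2.22 Å, is longer than that bond at the transition state of the formyl member, 2.10 Å.

How far have the two new bonds come, taken as a pair? Here the bond orders are of Wiberg's kind, in the IAO basis, at B3LYP-D3(BJ)/def2-SVP. By this measure, the mean share of their change in bond order that the two forming bonds have made at the transition state of the formyl member, 33%, and that at the transition state of the acetoxy member, 33%, are about the same.

Where on the path do the two saddle points stand? The transition state is early in both members.

How evenly do the two new bonds change? The calculation finds that the synchronicity at the transition state of the formyl member, 0.67, is smaller than that at the transition state of the acetoxy member, 0.91.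

Which bond is further along in the formyl member? At the transition state of the formyl member, N2-C7 is less advanced than C8-C3.

Where does the step end? For the two ring products, the reaction energy in electronic energy between the separate, relaxed molecules of the two sides at ωB97M-V/def2-TZVP//B3LYP-D3(BJ)/def2-SVP in the gas phase for the formyl member, -32.0 kcal/mol, is higher than that for the acetoxy member, -37.5 kcal/mol.

A second pair of barriers belongs to the same two transition states: the barrier in electronic energy above the separated molecules at B3LYP-D3(BJ)/def2-SVP in the gas phase for the formyl member, 10.4 kcal/mol, is lower than that for the acetoxy member, 17.5 kcal/mol.

And does the C8-C3 distance at the transition state go along with the barrier in this pair?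

In this pair the lower barrier in electronic energy above the separated molecules at ωB97M-V/def2-TZVP//B3LYP-D3(BJ)/def2-SVP in the gas phase goes with the shorter C8-C3 distance at the transition state.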